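How far along its path does the saddle point of this step lie, and does the step stand with the others of its class?

Let us begin with the bonds that have to be made and broken, and read them off the reaction as drawn: `C/[N+:9]([CH2-:6])=[CH:5]/C#N.CS[C:8]#[C:7]C>>CS[C:8]1=[C:7](C)[C@@H:5](C#N)[N:9](C)[CH2:6]1`. As drawn, from left to right, this step is a 1,3-dipolar cycloaddition of an azomethine ylide to an alkyne.

Two bonds form. C5-C7 joins the carbon of the ylide that bears the cyano group to the carbon of the alkyne that bears the methyl group. C6-C8 joins the methylene end of the ylide to the alkyne carbon that bears the methylthio group. No bond breaks in this step. C7-C8 drops to a double bond, from the triple bond of the alkyne. C6-N9 is drawn as a single bond on both sides of the arrow.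

Now take the partners one at a time, so that each of those atoms has its surroundings in view. The azomethine ylide `[CH2-:6]/[N+:9](C)=[CH:5]\C#N` offers three reacting atoms in a row: C5, N9 and C6. N9 stands in the middle, carries the formal positive charge and bears a methyl group. C6 is the methylene end and carries the formal negative charge. C5 bears one hydrogen and the cyano group, and it is joined to N9 by a double bond as drawn. The alkyne `C[C:7]#[C:8]SC` has its triple bond between C7 and C8, and its two ends carry different groups: a methyl group on C7, a methylthio group on C8.

The product `CS[C:8]1=[C:7](C)[C@@H:5](C#N)[N:9](C)[CH2:6]1` holds a five-membered ring of four carbons and one nitrogen. Going round that ring from the nitrogen, we meet N9, C5, C7, C8 and C6, and then N9 again. The nitrogen's double bond in the drawing of the ylide is a single bond in the drawing of the product, and the formal charges are gone. C5 keeps its hydrogen and its cyano group and is a stereocentre as drawn. C7 keeps its methyl group, C8 keeps its methylthio group, and C6 is now a methylene group of the ring. N9 keeps its methyl group and sits between C5 and C6.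

How far a bond has come means the share that it has made of its change in Wiberg bond order between the path's two ends; energies are electronic, at B3LYP-D3(BJ)/def2-SVP, in the gas phase, counted from the complex of the two partners. 8.7 kcal/mol is the barrier, -63.4 kcal/mol the reaction energy. The saddle point in numbers: C5-C7 2.51 Å (bond order 0.20) and C6-C8 2.36 Å (bond order 0.24). There the two forming bonds have come 22% of their way on the mean; in its class, 123 steps computed alike, the median is 21% and eight of ten lie between 15% and 23%: this step lies at the upper edge of that span, within a point of its end. These steps split at their median reaction energy, -67.2 kcal/mol: the more downhill half has its saddle points at a median of 19%, the other half at 22%: in this class the bonds have come less far at the saddle points of the more downhill steps; this step is of the less downhill half. The 87 classes computed alike, cut in three by their median reaction energies: in the most downhill third (-107.9 kcal/mol to -31.5 kcal/mol) the classes' saddle points lie at a median of 27%, in the middle third at 39%, in the third at the uphill end (-9.5 kcal/mol to +39.7 kcal/mol) at 51%; this step's class, at -67.2 kcal/mol, is of the first third; for related steps textbooks know this direction, the more downhill the earlier the saddle point, as the Hammond postulate. In this step's class the bonds have come within 6 points of the class's median in eight of ten or more of the steps: so much to allow for on a next step of the class; less far the more downhill that next step is.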